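The 4-chlorophenyl member: `Clc1ccc(-c2ccccc2[C:5]2=[CH:3][C:1](=[O:6])[C:10](=[O:2])[O:9]2)cc1>>Clc1ccc(-c2ccccc2[C:5]([CH:3]=[C:1]=[O:6])=[O:9])cc1.[C-:10]#[O+:2]`.
The 1,3-dioxolan-2-yl member: `c1ccc([C:5]2=[CH:3][C:1](=[O:6])[C:10](=[O:2])[O:9]2)c(C2OCCO2)c1>>c1ccc([C:5]([CH:3]=[C:1]=[O:6])=[O:9])c(C2OCCO2)c1.[C-:10]#[O+:2]`.
The two reactions drawn here belong to one class: read from left to right, each is a loss of carbon monoxide from a furan-2,3-dione to an alpha-oxoketene.

The two structures differ at one spot, a single substituent on the benzene ring: a 4-chlorophenyl group in the 4-chlorophenyl member, a 1,3-dioxolan-2-yl group in the 1,3-dioxolan-2-yl member. The first of these is a second benzene ring with chlorine opposite its point of attachment. The other is a saturated five-membered ring of two oxygens and three carbons, attached through the carbon between the two oxygens.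

Everything else is shared. Each starting molecule is built on a five-membered ring of one oxygen and four carbons. That ring runs O9, C10, C1, C3, C5 and back to O9. C10 carries O2 and C1 carries O6, both as carbonyl oxygens, C3 carries a hydrogen, and C3 and C5 are joined by a double bond. The benzene ring is attached to C5, and the changed group stands on the ring carbon next to the one that bears C5. That puts it off the reacting atoms, with two benzene carbons between it and C5.

In both reactions O9-C10 breaks and C10-C1 breaks, and C10 departs with O2. O9-C5 rises to a double bond, C3-C5 drops to a single bond, C1-C3 rises to a double bond and C10-O2 rises to a triple bond. The products are carbon monoxide and an open chain: C5 is now a ketone carbon holding O9 and the benzene ring, and C3, C1 and O6 form the ketene end.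

Which barrier is the lower is said only for gaps over 1.0 kcal/mol; all barriers here are electronic energies from one level, B3LYP-D3(BJ)/def2-SVP; both media use one set of geometries, optimised in the gas phase; a barrier means, for both members, the height above the reactant at its lowest located minimum. The 4-chlorophenyl member comes to a barrier of 28.3 kcal/mol in the gas phase, the 1,3-dioxolan-2-yl member to one of 29.9 kcal/mol; the 4-chlorophenyl member's is the lower by 1.6 kcal/mol. In a conductor-like polarizable continuum model of acetonitrile one finds a barrier of 31.4 kcal/mol for the 4-chlorophenyl member and of 32.9 kcal/mol for the 1,3-dioxolan-2-yl member; between the two lies a gap of 1.5 kcal/mol, the 4-chlorophenyl member being the lower. The change from the gas phase to the conductor-like model of acetonitrile moves the 4-chlorophenyl member's barrier by +3.1 kcal/mol and the 1,3-dioxolan-2-yl member's by +3.0 kcal/mol: the gap (the 1,3-dioxolan-2-yl member's barrier less the 4-chlorophenyl member's) goes from +1.6 kcal/mol to +1.5 kcal/mol and so moves by 0.1 kcal/mol. With 345 pairs of 238 reactions of this class counted, a single barrier moves by a median of 3.0 kcal/mol, the gap of a pair by a median of 0.4 kcal/mol, signs left aside; eight of ten gaps stay within 0.9 kcal/mol; 196 of the pairs have a gap that is called in the gas phase: in the conductor-like model of acetonitrile the order is kept in 183 of these, turned round in none and too close to call in 13; this pair is among those counted. Should a further pair of this class come up, the gap in the gas phase carries over to the conductor-like model of acetonitrile as it is, within 0.9 kcal/mol in eight cases of ten; a barrier by itself moves by 3.0 kcal/mol in the median, at least twice as far as a gap (0.4 kcal/mol); what is counted is what the change of medium does to a pair's gap, not the error of the continuum model. This pair's gap moves by 0.1 kcal/mol, within the allowance of 0.9 kcal/mol; the pair's order holds: the 4-chlorophenyl member has the lower barrier in the gas phase and in the conductor-like model of acetonitrile.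

How often such an estimate holds was counted on some computed cases of the class; for further cases it may hold less often.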